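The bonds to be made and broken are read from the labelled reaction: `CCOC(=O)[N-:1]/[N+:3](C)=[N:9]/C.C[C:8]#[CH:6]>>CCOC(=O)[N:1]1[N:3](C)[N:9](C)[C:8](C)=[CH:6]1`. As drawn, from left to right, this step is a 1,3-dipolar cycloaddition of an azimine to an alkyne. On the left stand two molecules. The azimine is an open chain of three nitrogens, N1, N3 and N9. N1 carries the ethoxycarbonyl group and the formal negative charge; N3, the central atom, carries a methyl group and the formal positive charge; N9 carries a methyl group and is double-bonded to N3. The alkyne is propyne, whose triple bond joins C8, bearing a methyl group, to C6, bearing a hydrogen. On the right stands one neutral molecule, a five-membered ring of three nitrogens and two carbons. Two bonds form: N9-C8 links the methyl-bearing end of the nitrogen chain to the methyl-bearing alkyne carbon, and N1-C6 links the nitrogen with the ethoxycarbonyl group to the carbon with the hydrogen. As drawn, no atom parts from a neighbour. N9-N3 drops to a single bond, and C8-C6, triple in the alkyne, is a double bond in the ring. The formal charges on N1 and N3 are absent from the product, where each of the three ring nitrogens has three single bonds. Reaction energies are differences between the separate, relaxed molecules of the two sides; electronic energies in the gas phase are used throughout; only the level of the energy changes: the geometries are those of B3LYP-D3(BJ)/def2-SVP. The reaction energy of this step is -60.7 kcal/mol at M06-2X/def2-TZVP, -62.6 kcal/mol at ωB97M-V/def2-TZVP, a shift of -1.9 kcal/mol. In this class, with 413 steps counted, shifts run from -3.7 kcal/mol to -1.8 kcal/mol in eight cases of ten, with a median of -2.8 kcal/mol; this step is among those counted and lies inside that span. Given a further step of the class, take 2.8 kcal/mol off its reaction energy at M06-2X/def2-TZVP to estimate the one at ωB97M-V/def2-TZVP, usually to within 1.0 kcal/mol (how far the span above reaches from its median); such a margin covers the move from one level to the other and says nothing of the error left at the second. Applied to this step, the rule turns -60.7 kcal/mol into -63.5 kcal/mol (less 2.8 kcal/mol), against -62.6 kcal/mol at ωB97M-V/def2-TZVP, 0.9 kcal/mol away, inside the margin.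

How often such an estimate holds was counted on some computed cases of the class; for further cases it may hold less often.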